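The groups at the reacting atoms can be read from the reaction as drawn, `c1ccc([C:5]#[N+:7][CH2-:9])cc1.c1cc([C:8]#[CH:4])co1>>c1ccc([C:5]2=[N:7][CH2:9][C:8](c3ccoc3)=[CH:4]2)cc1`. The step drawn here, read from left to right, is a 1,3-dipolar cycloaddition of a nitrile ylide to an alkyne. In the ylide, C5 bears a phenyl group and is joined by a triple bond to N7, which carries a formal positive charge. N7 is bonded to C9, a methylene end with two hydrogens and a formal negative charge. The alkyne is terminal: C4 bears one hydrogen, while C8 bears a furan ring, attached through a ring carbon that is not adjacent to the ring oxygen. Two bonds form between the molecules. C5-C4 joins the phenyl-bearing end of the ylide to the hydrogen-bearing end of the alkyne, and C9-C8 joins the methylene end of the ylide to the furan-bearing carbon of the alkyne. The product `[CH:4]1=[C:8](c2ccoc2)[CH2:9][N:7]=[C:5]1c1ccccc1` holds a new five-membered ring with one nitrogen. The triple bond C4-C8 of the alkyne is drawn in that ring as a double bond, and the carbon-nitrogen triple bond of the ylide is also drawn there as a double bond. In the ring, C5 bears the phenyl group, C8 the furan ring, C4 its one hydrogen and C9 its two hydrogens, and no formal charge remains. Geometries from B3LYP-D3(BJ)/def2-SVP; on them electronic energies in the gas phase, barriers from the separated molecules. This step's barrier is 12.1 kcal/mol at B3LYP/def2-SVP and 5.9 kcal/mol at B3LYP-D3(BJ)/def2-SVP: it moves by -6.2 kcal/mol. The class's own record, 143 steps computed alike: a median move of -6.3 kcal/mol, eight of ten from -9.1 kcal/mol to -5.2 kcal/mol: this step lies inside that span. With the median of the class added, the barrier at B3LYP/def2-SVP met the one at B3LYP-D3(BJ)/def2-SVP within 2.8 kcal/mol in eight of ten or more of the counted steps; the same sum and allowance serve for a next step computed alike. Taken as it is, this step's barrier at B3LYP/def2-SVP misses the one at B3LYP-D3(BJ)/def2-SVP by 6.2 kcal/mol; with the median added it reads 5.8 kcal/mol and misses by 0.1 kcal/mol: within the allowance. This step is one of the 143 steps counted.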